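`COC(=O)c1ccc(/[CH:3]=[CH:4]/[CH2:8][O:2][CH:1]=[CH2:7])cc1`

Ring of the reacting atoms at the saddle point: C7, C1, O2, C8, C4, C3, six atoms, in a boat. The reactant is `[CH2:7]=[CH:1][O:2][CH2:8]/[CH:4]=[CH:3]/c1ccc(C(=O)OC)cc1`. O2 stands between a vinyl group, C1 and C7, and the methylene C8. C8 is bonded to C4, and C4-C3 is the double bond that carries the benzene ring with its methyl ester group.

Reading the change off the structures: C7-C3 forms and O2-C8 breaks, in the same step. C1-O2 rises to a double bond and C8-C4 rises to a double bond. C7-C1 drops to a single bond, and so does C4-C3. The product is `[CH2:8]=[CH:4][C@H:3]([CH2:7][CH:1]=[O:2])c1ccc(C(=O)OC)cc1`. Its C3 carries the benzene ring, a new vinyl group made of C4 and C8, and the methylene C7, whose neighbour C1 is now the aldehyde carbon.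

Note for later: the saddle point and the minima on both sides were optimised at B3LYP-D3(BJ)/def2-SVP. The other two levels, PBE0-D3(BJ)/def2-SVP and ωB97X-D/def2-TZVP, are single points on those structures.

Open questions. How high is this saddle point at each of the three levels? What is the reaction energy at each? By how much do the two single-point barriers differ from the one at the geometry's own level?

What follows is electronic energy at B3LYP-D3(BJ)/def2-SVP in the gas phase wherever nothing else is named, with each barrier counted from the reactant at its lowest located minimum. For this step, the calculation gives a barrier in electronic energy above the reactant at its lowest located minimum at B3LYP-D3(BJ)/def2-SVP in the gas phase that comes to 31.6 kcal/mol. The first single point yields a barrier in electronic energy above the reactant at its lowest located minimum at PBE0-D3(BJ)/def2-SVP//B3LYP-D3(BJ)/def2-SVP in the gas phase that comes to 35.7 kcal/mol. The second yields a barrier in electronic energy above the reactant at its lowest located minimum at ωB97X-D/def2-TZVP//B3LYP-D3(BJ)/def2-SVP in the gas phase that comes to 37.7 kcal/mol.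

Now the two ends of the step, aldehyde against ether. The geometry's own level has a reaction energy of -11.8 kcal/mol in electronic energy between the separate, relaxed molecules of the two sides at B3LYP-D3(BJ)/def2-SVP in the gas phase. Next comes a reaction energy of -12.9 kcal/mol in electronic energy between the separate, relaxed molecules of the two sides at PBE0-D3(BJ)/def2-SVP//B3LYP-D3(BJ)/def2-SVP in the gas phase. Then there is a reaction energy of -14.0 kcal/mol in electronic energy between the separate, relaxed molecules of the two sides at ωB97X-D/def2-TZVP//B3LYP-D3(BJ)/def2-SVP in the gas phase.

Now the shifts in the barrier, in the same order of levels. In electronic energy in the gas phase, the change from B3LYP-D3(BJ)/def2-SVP to PBE0-D3(BJ)/def2-SVP//B3LYP-D3(BJ)/def2-SVP raises the barrier, counted from the reactant at its lowest located minimum, by 4.1 kcal/mol. In electronic energy in the gas phase, the change from B3LYP-D3(BJ)/def2-SVP to ωB97X-D/def2-TZVP//B3LYP-D3(BJ)/def2-SVP raises the barrier, counted from the reactant at its lowest located minimum, by 6.1 kcal/mol.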